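On the alkyne side of the reaction `[N-:3]=[N+:2]=[O:9].COc1ccc(C[C:8]#[CH:7])cc1>>COc1ccc(C[c:8]2[n:3][n:2][o:9][cH:7]2)cc1`, the terminal carbon C7 bears a hydrogen, and its triple-bond partner C8 bears a methylene group. That methylene group links C8 to a benzene ring with a methoxy group para to the point of attachment. The step drawn here, read from left to right, is a 1,3-dipolar cycloaddition of nitrous oxide to an alkyne. Nitrous oxide, `[N-:3]=[N+:2]=[O:9]`, is an open chain of three atoms, O9, N2 and N3, in which the central N2 bears a formal positive charge and the terminal N3 a formal negative charge. The alkyne partner is `[CH:7]#[C:8]Cc1ccc(OC)cc1`. The product `COc1ccc(C[c:8]2[cH:7][o:9][n:2][n:3]2)cc1` is a neutral molecule whose five-membered ring runs through O9, N2, N3, C8 and C7. Two bonds are new on the product side: O9-C7 joins the oxygen end of nitrous oxide to the carbon with the hydrogen, and N3-C8 joins the nitrogen end to the carbon with the methylene group. The triple bond of the alkyne and the two double bonds of nitrous oxide are gone from the product side, where the same atom pairs appear as ring bonds. The two formal charges are gone as well. The two levels differ in how the energy is computed, not in the structures: the geometries are those of B3LYP-D3(BJ)/def2-SVP; a reaction energy is the difference between the separate, relaxed molecules of the two sides; electronic energies in the gas phase are used throughout. From B3LYP-D3(BJ)/def2-SVP to B3LYP-D3(BJ)/def2-TZVP this step's reaction energy goes from -45.2 kcal/mol to -39.5 kcal/mol, a shift of +5.7 kcal/mol. Among the 56 steps counted for this class, shifts run from +5.3 kcal/mol to +6.7 kcal/mol in eight cases of ten, with a median of +5.8 kcal/mol; this step, one of those counted, lies inside that span. Given a further step of the class, the class's rule gives that step's reaction energy at B3LYP-D3(BJ)/def2-TZVP as the one at B3LYP-D3(BJ)/def2-SVP plus 5.8 kcal/mol, give or take 0.9 kcal/mol (how far that span reaches from its median); what the margin covers is the shift's spread among the counted steps, not the error of either level. Worked on this step, -45.2 kcal/mol plus 5.8 kcal/mol makes -39.4 kcal/mol; at B3LYP-D3(BJ)/def2-TZVP the calculation gives -39.5 kcal/mol; the difference, 0.1 kcal/mol, is inside the margin.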